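The reactant `[O:3]=[CH:9][C@:1]1([CH2:6][OH:4])CN1` is an aziridine whose ring carbon C1 carries two substituents outside the ring: a formyl group, made of C9 and the carbonyl oxygen O3, and a hydroxymethyl group, made of C6, O4 and the hydroxyl hydrogen H4. Counting from H4 through O4, C6, C1 and C9 to O3 gives six atoms, and these are the atoms that form the ring of the transition state. The whole change reads `C1N[C@@:1]1([CH:9]=[O:3])[CH2:6][OH:4]>>C1N/[C:1]1=[CH:9]\[OH:3].[O:4]=[CH2:6]`. In it O3-H4 forms, O4-H4 breaks and C6-C1 breaks. The carbon-oxygen pair O4-C6 rises to a double bond, C1-C9 rises to a double bond, and C9-O3 drops to a single bond. The products are the enol `[OH:3]/[CH:9]=[C:1]1/CN1`, whose double bond stands outside the three-membered ring at C1, and formaldehyde, `C=O`.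

From the structures alone, the forecaster reasoned that the three main changes are coupled through the cyclic array of six atoms, so a single transition state with no intermediate was expected. The forecaster argued that a double bond outside a three-membered ring should cost extra energy in the product. The fragmentation would then be more costly than that of an open-chain analogue, and the transition state should lie toward the product side. The forecaster held that conjugation of the nitrogen lone pair with the new double bond could not make up for this cost, so the barrier was expected to stand above that of an open-chain case. On the hydrogen, the forecaster thought that a migrating hydrogen would let go of its old partner O4 ahead of binding its new partner O3.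

Two conventions are needed to follow the path. For energies, what follows is electronic energy at B3LYP-D3(BJ)/def2-SVP in the gas phase wherever nothing else is named, with each barrier counted from the minimum at the reactant end of the path. For the bonds, bond orders are Wiberg bond orders in the IAO basis and charges are IAO charges.

The place to look at the start is the gap between H4 and the carbonyl oxygen, beside the two bonds that are to break: at 2% of the stretch of the path in which the bonds change the electronic energy at B3LYP-D3(BJ)/def2-SVP in the gas phase is 11.4 kcal/mol above the minimum at the reactant end of the path, with O3-H4 at 1.75 Å (bond order 0.08), O4-H4 at 0.97 Å (0.79), C6-C1 at 1.54 Å (0.94). What to look at next is where the hydrogen sits between its two oxygen atoms, and what remains between C6 and C1, once the top of the path has been passed. On the position of that top, the transition state lies at 62% of the stretch of the path in which the bonds change. Beyond it, at 74% of the stretch of the path in which the bonds change the electronic energy at B3LYP-D3(BJ)/def2-SVP in the gas phase is 45.5 kcal/mol above the minimum at the reactant end of the path, with O3-H4 at 1.01 Å (bond order 0.67), O4-H4 at 1.49 Å (0.19), C6-C1 at 2.22 Å (0.23).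

How do the two bonds to H4 stand against each other at the top itself? The calculation finds that at the transition state, O4-H4 and O3-H4 are about equally far along. On the sequence along the path, the blind forecast that O4-H4 would change before O3-H4 along the path stays open: the calculation does not settle it. On the number of stages, the forecast that the path would run in one stage holds: the path has a single stage. On the position of the transition state, the forecast that the transition state would be late holds: judged by how far the bond changes have come, the transition state is late.

How high is the top? For the path itself the calculation gives a barrier of 47.5 kcal/mol in electronic energy above the minimum at the reactant end of the path at B3LYP-D3(BJ)/def2-SVP in the gas phase. A single-point energy on the same geometries gives a barrier of 53.4 kcal/mol in electronic energy above the minimum at the reactant end of the path at ωB97M-V/def2-TZVP//B3LYP-D3(BJ)/def2-SVP in the gas phase. As for the height, the blind forecast of 46.0 kcal/mol for the barrier in electronic energy above the minimum at the reactant end of the path at B3LYP-D3(BJ)/def2-SVP in the gas phase came out 1.5 kcal/mol too low, which counts as a hit.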